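I start from the drawing, `C[N:7]([CH3:6])[CH:1](C)[NH:5]O`. C1 is a carbon with one hydrogen and one methyl group. It also holds two nitrogens. One is N7, which carries two methyl groups, and C6 is one of them. The other is N5, which carries a hydrogen and a hydroxyl group.

Now the products, `C/[N:7]=[CH:1]/C` and `O[NH:5][CH3:6]`. The methyl carbon C6 ends up on N5. That settles the bookkeeping. C6-N5 forms. C6-N7 breaks. C1-N5 breaks. C1-N7 rises to a double bond. One molecule gives two fragments, an imine and a hydroxylamine that bears a methyl group.

I trace the reacting atoms: C1, N5, C6, N7, and back to C1. At the saddle point they form a ring of four atoms. A whole methyl group crosses from one nitrogen to the other while C1 lets N5 go.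

The saddle point and the minima on both sides of it were optimised at B3LYP-D3(BJ)/def2-SVP. Each further level is a single point on those same structures. Here is what I want to know. How high is the barrier at the geometry's own level? What does each of the other levels give for it? How many kilocalories lie between them?

I fix the convention before I take any energy: unless something else is named, an energy here is an electronic energy at B3LYP-D3(BJ)/def2-SVP in the gas phase, and a barrier is counted from the minimum at the reactant end of the path.

The barriers come next. For this methyl transfer, the barrier in electronic energy above the minimum at the reactant end of the path in the gas phase, always with the saddle point and the minima on both sides as optimised at B3LYP-D3(BJ)/def2-SVP, comes to 81.6 kcal/mol at B3LYP-D3(BJ)/def2-SVP, 82.3 kcal/mol at B3LYP/def2-SVP and 90.0 kcal/mol at M06-2X/def2-TZVP.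

The reaction energies get their own look. At the geometry's own level the calculation finds a 2.6 kcal/mol reaction energy in electronic energy between the minima at the two ends of the path at B3LYP-D3(BJ)/def2-SVP in the gas phase. The single point beside it has a -0.4 kcal/mol reaction energy in electronic energy between the minima at the two ends of the path at B3LYP/def2-SVP//B3LYP-D3(BJ)/def2-SVP in the gas phase. The third level yields a 5.9 kcal/mol reaction energy in electronic energy between the minima at the two ends of the path at M06-2X/def2-TZVP//B3LYP-D3(BJ)/def2-SVP in the gas phase.

Now the shifts of the barrier, in the same order of levels. I take the level with the same basis set to begin with: set against B3LYP-D3(BJ)/def2-SVP, B3LYP/def2-SVP//B3LYP-D3(BJ)/def2-SVP moves the barrier, counted from the minimum at the reactant end of the path, by 0.6 kcal/mol, which counts as about the same, both in electronic energy in the gas phase. Then the remaining level: set against B3LYP-D3(BJ)/def2-SVP, M06-2X/def2-TZVP//B3LYP-D3(BJ)/def2-SVP raises the barrier, counted from the minimum at the reactant end of the path, by 8.4 kcal/mol, both in electronic energy in the gas phase.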